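`[N-:6]=[N+:5]=[O:8].C[C:4](Oc1ccccc1)=[CH2:9]>>C[C@:4]1(Oc2ccccc2)[N:6]=[N:5][O:8][CH2:9]1` and `[N-:6]=[N+:5]=[O:8].CC(C)(C)OC(=O)[C:4](C)=[CH2:9]>>CC(C)(C)OC(=O)[C@@:4]1(C)[N:6]=[N:5][O:8][CH2:9]1`.

The two reactions shown share their class: either one, taken from left to right as drawn, is a 1,3-dipolar cycloaddition of nitrous oxide to an alkene.

Both left-hand sides hold nitrous oxide, drawn with N6 at one end bearing the negative formal charge, N5 in the middle bearing the positive one, and O8 at the other end. Both alkenes have a methylene end, C9, double-bonded to C4, and C4 carries a methyl group. The right-hand side of each reaction is one molecule, a five-membered ring running C4, N6, N5, O8, C9 and back to C4, and it carries no formal charges. The ring has two bonds that the left-hand side lacks: O8-C9 forms and N6-C4 forms. C9-C4 drops to a single bond, and O8-N5 drops to a single bond. The one changed group is the remaining substituent on C4. In the phenoxy member it is a phenoxy group, bonded through its oxygen; in the tert-butoxycarbonyl member it is a tert-butoxycarbonyl group, bonded through its carbonyl carbon. On each side of the reaction that group sits directly on C4, an atom whose bonds change: on the alkene carbon at the left, on the ring carbon at the right.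

Reactants and products keep the structures optimised at B3LYP-D3(BJ)/def2-SVP, where their harmonic frequencies are computed as well; one definition serves both members: right-hand side less left-hand side, taken between the separate, relaxed molecules of the two sides; only the kind of energy changes; level and medium stay B3LYP-D3(BJ)/def2-SVP and the gas phase; two reaction energies within 1.0 kcal/mol of each other are too close to call; otherwise the more negative one is named as the lower; in the free energies the temperature is 298.15 K and each molecule is an ideal gas at 1 atm; two molecules end as one in both reactions: translation and rotation are given up for vibration, a loss of entropy that the free energy counts and the electronic energy does not.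

The reaction energies in electronic energy are -5.3 kcal/mol (the phenoxy member) and -4.1 kcal/mol (the tert-butoxycarbonyl member): a difference of 1.2 kcal/mol, and the phenoxy member lies lower.

The phenoxy member has a reaction energy of 9.5 kcal/mol in free energy, the tert-butoxycarbonyl member one of 9.7 kcal/mol; the two differ by 0.2 kcal/mol: too close to call.

Run the tert-butoxycarbonyl member's reaction forwards and the phenoxy member's backwards, on paper: the energy of that exchange is the tert-butoxycarbonyl member's reaction energy less the phenoxy member's.

The phenoxy member's reaction energy shifts by +14.8 kcal/mol between electronic energy and free energy; the tert-butoxycarbonyl member's shifts by +13.8 kcal/mol: the difference goes from +1.2 kcal/mol to +0.2 kcal/mol, a change of 1.0 kcal/mol.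

For this class the count runs over 242 pairs, which draw on 211 reactions: one reaction energy shifts by 14.5 kcal/mol and a pair's difference by 0.4 kcal/mol (median sizes); in eight pairs out of ten the difference changes by 0.9 kcal/mol at most; a lower member can be named in electronic energy in 177 pairs: in free energy the same member is lower in 162, the other in none, and the call is too close in 15; this pair is one of the pairs counted for the class.

If a further pair from the class is to be judged, no correction is applied: the difference in electronic energy is taken over in free energy, and eight times out of ten that misses by 0.9 kcal/mol or less; the ranking is kept in 162 of 177 ranked pairs; one reaction energy alone shifts by 14.5 kcal/mol in the median, at least double the 0.4 kcal/mol of a difference; the accuracy of the harmonic treatment is not what these counts test.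

The rule, applied to this pair, misses by 1.0 kcal/mol, outside the 0.9 kcal/mol allowed; in electronic energy the lower reaction energy belongs to the phenoxy member; in free energy the call is too close.

How often such an estimate holds was counted on some computed cases of the class; for further cases it may hold less often.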